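Question: for the endo cycloaddition `Br[c:7]1[cH:2][cH:4]o[cH:1]1.CS(=O)(=O)[C:3](C)=[CH2:9]>>CS(=O)(=O)[C@:3]1(C)[C@H:1]2O[C@H:4]([CH:2]=[C:7]2Br)[CH2:9]1`, what does "the barrier" amount to, and how does that number depend on the way it is quoted?

Start with the structures as drawn. `Br[c:7]1[cH:2][cH:4]o[cH:1]1` is a five-membered ring with one oxygen atom. C1 and C4 are the two carbons bonded to that oxygen, each bearing a hydrogen; C7, next to C1, bears the bromine, and C2 lies between C7 and C4. In `CS(=O)(=O)[C:3](C)=[CH2:9]` the double bond joins C3 and C9. C3 bears a methyl group and the methylsulfonyl group, while C9 is a plain methylene end. The product `CS(=O)(=O)[C@:3]1(C)[C@H:1]2O[C@H:4]([CH:2]=[C:7]2Br)[CH2:9]1` shows what has to happen. C4-C9 forms and C1-C3 forms. C4-C2, C7-C1 and C9-C3 each drop to a single bond, and C2-C7 rises to a double bond. The oxygen atom ends as a bridge between C1 and C4. At the transition state the reacting atoms form a ring of six atoms, and the shape is endo.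

How high does this saddle point stand, and above what? One convention has to be fixed beforehand: unless something else is named, an energy here is an electronic energy at ωB97M-V/def2-TZVP on geometries from B3LYP-D3(BJ)/def2-SVP in the gas phase, and a barrier is counted from the separated molecules. In that convention the calculation gives a barrier in electronic energy above the separated molecules at ωB97M-V/def2-TZVP//B3LYP-D3(BJ)/def2-SVP in the gas phase that comes to 18.4 kcal/mol.

The starting point of the count comes next. The two partners can also meet in a complex on the way to the saddle point, and for the same saddle point the computed result is then a barrier in electronic energy above the complex of the two partners at ωB97M-V/def2-TZVP//B3LYP-D3(BJ)/def2-SVP in the gas phase that comes to 24.1 kcal/mol. How far apart do the two zeros lie at the level of the geometries? There, counted from the complex of the two partners the barrier in electronic energy at B3LYP-D3(BJ)/def2-SVP in the gas phase is 9.4 kcal/mol higher than counted from the separated molecules. One caution: in a basis of this size each partner borrows the other's basis functions once the two are close, which lowers the complex and the transition state by a few kcal/mol against the separated molecules (basis-set superposition).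

Now the level of theory, with nothing about the structures altered: keeping the structures of the saddle point and of the minima on both sides as B3LYP-D3(BJ)/def2-SVP gave them, the barrier in electronic energy above the separated molecules in the gas phase is 12.7 kcal/mol at B3LYP-D3(BJ)/def2-SVP, 13.9 kcal/mol at B3LYP-D3(BJ)/6-31G(d), 18.8 kcal/mol at M06-2X/def2-TZVP, 15.1 kcal/mol at PBE0-D3(BJ)/def2-TZVP and 18.4 kcal/mol at ωB97M-V/def2-TZVP. Against the level of the geometries itself, in electronic energy in the gas phase, the change from B3LYP-D3(BJ)/def2-SVP to B3LYP-D3(BJ)/6-31G(d)//B3LYP-D3(BJ)/def2-SVP raises the barrier, counted from the separated molecules, by 1.2 kcal/mol. For the next level, in electronic energy in the gas phase, the change from B3LYP-D3(BJ)/def2-SVP to PBE0-D3(BJ)/def2-TZVP//B3LYP-D3(BJ)/def2-SVP raises the barrier, counted from the separated molecules, by 2.4 kcal/mol. Likewise, in electronic energy in the gas phase, the change from B3LYP-D3(BJ)/def2-SVP to M06-2X/def2-TZVP//B3LYP-D3(BJ)/def2-SVP raises the barrier, counted from the separated molecules, by 6.1 kcal/mol.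

What does a surrounding medium do to the number? For toluene, going from the gas phase to a conductor-like polarizable continuum model of toluene at B3LYP-D3(BJ)/def2-SVP, in electronic energy, moves the barrier, counted from the separated molecules, by 0.5 kcal/mol, which counts as about the same, and going from the gas phase to the SMD (solvation model based on density) continuum model of toluene at B3LYP-D3(BJ)/def2-SVP, in electronic energy, moves the barrier, counted from the separated molecules, by 0.7 kcal/mol, which counts as about the same. For acetonitrile, going from the gas phase to a conductor-like polarizable continuum model of acetonitrile at B3LYP-D3(BJ)/def2-SVP, in electronic energy, moves the barrier, counted from the separated molecules, by 0.8 kcal/mol, which counts as about the same, and going from the gas phase to the SMD (solvation model based on density) continuum model of acetonitrile at B3LYP-D3(BJ)/def2-SVP, in electronic energy, moves the barrier, counted from the separated molecules, by 0.7 kcal/mol, which counts as about the same.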